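`C[C:9](C)=[CH:8][N+](=O)[O-].Clc1ccc([C:3](=[O:5])[O:2][OH:4])cc1`

C8 carries the nitro group and one hydrogen, C9 carries two methyl groups, and a double bond joins C8 to C9. In the peracid, O4 bears H4 and is bonded to O2. O2 sits on C3, and C3 carries the carbonyl oxygen O5 and a ring with chlorine in the para position. The step as drawn is `C[C:9](C)=[CH:8][N+](=O)[O-].Clc1ccc([C:3](=[O:5])[O:2][OH:4])cc1>>C[C:9]1(C)[C@H:8]([N+](=O)[O-])[O:4]1.Clc1ccc([C:3]([OH:5])=[O:2])cc1`. As drawn, from left to right, this step is an epoxidation of an alkene by a peracid (the Prilezhaev reaction). On the drawn structures, C9-O4 and C8-O4 form, O4-O2 and O4-H4 break, and H4-O5 forms. C9-C8 drops to a single bond, C3-O5 drops to a single bond, and O2-C3 rises to a double bond.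

The forecaster reasoned that the delivered oxygen was electrophilic. The rate should then depend on the electron density of the double bond. The two methyl groups on C9 should help by donating density. The nitro group on C8 should raise the barrier by draining the double bond. The chlorine on the ring should lower it slightly. The forecaster concluded that the barrier would stand above that of an electron-neutral alkene. The forecaster reasoned that two strong carbon-oxygen bonds in exchange for a weak oxygen-oxygen bond and a carbon-carbon pi bond would make the step downhill. The forecaster thought the acid would also be more stable than the peracid. It expected the nitro group on the epoxide to temper that drive a little.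

How high is the saddle point? What follows is electronic energy at ωB97M-V/def2-TZVP on geometries from B3LYP-D3(BJ)/def2-SVP in the gas phase, with each barrier counted from the separated molecules, wherever nothing else is named. The saddle point stands at a 25.8 kcal/mol barrier in electronic energy above the separated molecules at ωB97M-V/def2-TZVP//B3LYP-D3(BJ)/def2-SVP in the gas phase. As for that height, the blind forecast of 20.0 kcal/mol for the barrier in electronic energy above the separated molecules at ωB97M-V/def2-TZVP//B3LYP-D3(BJ)/def2-SVP in the gas phase was 5.8 kcal/mol too low. The next entry is a 25.1 kcal/mol barrier in electronic energy with zero-point energy above the separated molecules at ωB97M-V/def2-TZVP//B3LYP-D3(BJ)/def2-SVP in the gas phase. Beside it stands a 25.2 kcal/mol barrier in enthalpy above the separated molecules at ωB97M-V/def2-TZVP//B3LYP-D3(BJ)/def2-SVP in the gas phase.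

The activation quantity that enters a rate constant is the difference between the saddle point and the starting molecules at a stated temperature and standard state, with thermal motion counted. The calculation reaches a 36.7 kcal/mol barrier in free energy (harmonic, 1 atm) above the separated molecules at ωB97M-V/def2-TZVP//B3LYP-D3(BJ)/def2-SVP in the gas phase. At B3LYP-D3(BJ)/def2-SVP in the gas phase, free energy (harmonic, 1 atm) in place of electronic energy raises the barrier, counted from the separated molecules, by 10.9 kcal/mol. The treatment of the low modes brings a 38.5 kcal/mol barrier in free energy (low modes after Grimme, 1 atm) above the separated molecules at ωB97M-V/def2-TZVP//B3LYP-D3(BJ)/def2-SVP in the gas phase. The standard state comes next, with a 34.8 kcal/mol barrier in free energy (harmonic, 1 M) above the separated molecules at ωB97M-V/def2-TZVP//B3LYP-D3(BJ)/def2-SVP in the gas phase. The low modes and that standard state combine in a 36.6 kcal/mol barrier in free energy (low modes after Grimme, 1 M) above the separated molecules at ωB97M-V/def2-TZVP//B3LYP-D3(BJ)/def2-SVP in the gas phase.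

Where does the step lead? The path ends with a -55.0 kcal/mol reaction energy in electronic energy between the minima at the two ends of the path at ωB97M-V/def2-TZVP//B3LYP-D3(BJ)/def2-SVP in the gas phase. The same minima have a -52.3 kcal/mol reaction energy in electronic energy between the minima at the two ends of the path at B3LYP-D3(BJ)/def2-SVP in the gas phase. The separate molecules have a -52.6 kcal/mol reaction energy in electronic energy between the separate, relaxed molecules of the two sides at ωB97M-V/def2-TZVP//B3LYP-D3(BJ)/def2-SVP in the gas phase. The blind forecast of -52.0 kcal/mol for the reaction energy in electronic energy between the separate, relaxed molecules of the two sides at ωB97M-V/def2-TZVP//B3LYP-D3(BJ)/def2-SVP in the gas phase was 0.6 kcal/mol too high, which counts as a hit.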